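Read as drawn, the reactant `C[C:9](=O)[O:3]/[CH:6]=[CH:5]\[CH:8]=[N:7]\c1cccc([N+](=O)[O-])c1` carries an acetyl group on O3 and a phenyl ring on N7, and that ring bears a nitro group meta to N7; the product is `C[C:9](=O)[N:7](c1cccc([N+](=O)[O-])c1)/[CH:8]=[CH:5]\[CH:6]=[O:3]`. The step drawn here, read from left to right, is a 1,5-shift of an acyl group from oxygen to nitrogen. In the reactant, O3 is an ester oxygen: it is bonded on one side to the carbonyl carbon C9, which also bears a methyl group and a doubly bonded oxygen, and on the other side to the vinyl carbon C6. C6 and C5 are joined by a double bond, each of them bears one hydrogen, and O3 and C8 stand cis across that bond as drawn. C5 is linked by a single bond to C8, which bears one hydrogen and is joined by a double bond to N7. N7 is an imine nitrogen, with its double bond to C8 and a single bond to the aryl ring, and it has no bond to C9. The atoms O3, C6, C5, C8 and N7 make up an open chain of five atoms, with the enol ester at one end and the imine at the other. At C9, N7-C9 forms and O3-C9 breaks. Along the chain, C5-C6 drops to a single bond, C8-C5 rises to a double bond, N7-C8 drops to a single bond and C6-O3 rises to a double bond. The product is an amide: N7 now bears the acetyl group, the aryl ring and C8, N7 and C6 stand cis across the new double bond, and C6 is an aldehyde carbon with O3 as its carbonyl oxygen. Barriers from the reactant at its lowest located minimum, in electronic energy, in the gas phase, on geometries optimised at B3LYP-D3(BJ)/def2-SVP. At B3LYP-D3(BJ)/def2-SVP this step's barrier is 14.1 kcal/mol, at B3LYP-D3(BJ)/def2-TZVP 16.3 kcal/mol: a move by +2.2 kcal/mol. Over 64 steps of the class, computed alike, that change has a median of +1.7 kcal/mol; its middle eight tenths run from +0.7 kcal/mol to +2.5 kcal/mol: this step lies inside that span. A next step of this class computed alike: its barrier at B3LYP-D3(BJ)/def2-SVP plus the class's median, give or take 1.0 kcal/mol, is what to expect at B3LYP-D3(BJ)/def2-TZVP: it held in eight of ten or more of these steps. For this step too the sum came within the allowance: 15.8 kcal/mol, 0.5 kcal/mol from its barrier at B3LYP-D3(BJ)/def2-TZVP.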